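`C[C:1](=[O:5])[C:8](C1CCC1)=[C:7]=[O:10].FC(F)(F)[CH:9]=[O:3]>>C[C:1]1=[C:8](C2CCC2)[C:7](=[O:10])[O:3][C@@H:9](C(F)(F)F)[O:5]1`

`CC(=O)[C:8]([C:1](C)=[O:5])=[C:7]=[O:10].FC(F)(F)[CH:9]=[O:3]>>CC(=O)[C:8]1=[C:1](C)[O:5][C@H:9](C(F)(F)F)[O:3][C:7]1=[O:10]`

Taken from left to right as drawn, the one reaction is a [4+2] cycloaddition of an alpha-oxoketene with a carbonyl compound to a 1,3-dioxin-4-one and so is the other.

One group differs between the two reactions: C8 bears a cyclobutyl ring in the cyclobutyl member and an acetyl group in the acetyl member. On the left-hand side of each stand two molecules. One is the ketene, with C8 double-bonded to C7 and C7 double-bonded to O10; C8 also carries C1, a carbonyl carbon with O5 as its oxygen and a methyl group as its other substituent. The other is trifluoroacetaldehyde, whose carbonyl is made up of C9 and O3. On the right-hand side of each stands a single molecule built on a six-membered ring. Its ring atoms, in order, are C1, C8, C7, O3, C9 and O5, with O5 joined back to C1. The right-hand side has two new bonds, O5-C9 and C7-O3. No bond breaks outright. C1-C8 rises to a double bond. O5-C1 drops to a single bond, C8-C7 drops to a single bond and C9-O3 drops to a single bond. The changed group sits directly on C8 on both sides, on an atom whose bonds change. On the left it is attached to the ketene carbon bonded to C7 and C1; on the right it is a substituent on the ring carbon between C1 and C7.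

Only the kind of energy changes; level and medium stay B3LYP-D3(BJ)/def2-SVP and the gas phase; right-hand side less left-hand side, taken between the separate, relaxed molecules of the two sides: that is either member's reaction energy; neither kind of energy has structures of its own: structures and harmonic frequencies are those of B3LYP-D3(BJ)/def2-SVP; two reaction energies within 1.0 kcal/mol of each other are too close to call; otherwise the more negative one is named as the lower; each free energy is that of ideal gases at 1 atm and 298.15 K; where two molecules become one, the free motion of two is traded for vibration in one, and the entropy so lost puts the reaction energy in free energy above the electronic one.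

In electronic energy, -36.0 kcal/mol is computed as the reaction energy of the cyclobutyl member, -34.4 kcal/mol as that of the acetyl member, so that the cyclobutyl member lies 1.6 kcal/mol lower.

For the reaction energy in free energy the calculation returns -16.0 kcal/mol for the cyclobutyl member and -14.7 kcal/mol for the acetyl member: a difference of 1.3 kcal/mol, and the cyclobutyl member lies lower.

The acetyl member's reaction energy less the cyclobutyl member's equals the energy of an exchange on paper, in which the acetyl member's reaction runs forwards and the cyclobutyl member's backwards.

The cyclobutyl member's reaction energy shifts by +20.0 kcal/mol between electronic energy and free energy; the acetyl member's shifts by +19.7 kcal/mol; the difference reads +1.6 kcal/mol in electronic energy and +1.3 kcal/mol in free energy and so changes by 0.3 kcal/mol.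

In this class, where 824 pairs of 468 reactions are counted, one reaction energy shifts by 19.7 kcal/mol and a pair's difference by 0.4 kcal/mol (median sizes); in eight pairs out of ten the difference changes by 0.8 kcal/mol at most; a lower member can be named in electronic energy in 551 pairs: in free energy the same member is lower in 498, the other in 3, and the call is too close in 50; that count includes this pair.

For a pair of the class that was not counted, take the difference in free energy to be its value in electronic energy: within 0.8 kcal/mol of that value eight times out of ten; the lower member stays the lower in 498 of 551 pairs that can be ranked; single reaction energies are shifted at least twice as much, 19.7 kcal/mol against 0.4 kcal/mol in the median; the counts compare one setting with the other and give no verdict on the harmonic treatment.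

Carried over unchanged, this pair's difference would be off by 0.3 kcal/mol, within the 0.8 kcal/mol allowed; and the cyclobutyl member keeps the lower reaction energy from electronic energy to free energy.

How often such an estimate holds was counted on some computed cases of the class; for further cases it may hold less often.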